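Which bonds have to be made and broken in `C[C:7](=[CH2:1])[CH-:8][N+:2](C)=[CH2:3]>>C[C:7]1=[CH:8][N:2](C)[CH2:3][CH2:1]1`: is C3-C1 the new one, and does any link between two atoms go altogether? The step drawn here, read from left to right, is a 1,5-electrocyclisation of a C-vinyl azomethine ylide.

You have one bond to make: C3-C1 forms, between two methylene ends, each carrying two hydrogens. Does anything break? No pair of atoms loses its connection; what you see instead are changes of drawn order. N2-C3 drops to a single bond, C7-C1 drops to a single bond, and C8-C7 rises to a double bond. What are the two molecules? On the left, `[CH2:1]=[C:7](C)[CH-:8][N+:2](=[CH2:3])C` is an open chain with a formal plus charge on N2 and a formal minus charge on C8, which carries one hydrogen. And the substituents? A methyl group sits on N2 and another on C7. On the right, `CC1=CN(C)CC1` is a five-membered ring with one nitrogen in it and no formal charges.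

The level is B3LYP-D3(BJ)/def2-SVP in the gas phase, for geometries and harmonic frequencies too; both reaction energies are taken between the reactant and the product, each at its lowest located minimum, the reactant side's energy being taken off the product side's; the class is one in which one molecule becomes another; free energies are for ideal gases at 298.15 K, each species at 1 atm. This step's reaction energy is -39.1 kcal/mol in electronic energy and -36.2 kcal/mol in free energy: a correction of +2.9 kcal/mol. The number of molecules stays the same, so translation and nearly all rotation carry over: the entropy term alone comes to +1.9 kcal/mol; zero-point energy and thermal enthalpy make up the other +1.0 kcal/mol of the correction. For the 14,077 computed steps of whatever class in which one molecule becomes another, the largest with 26 non-hydrogen atoms, the middle one of the corrections is 0.0 kcal/mol; four in five stay between -1.7 kcal/mol and +2.8 kcal/mol; for a step whose class is not counted, that gives: the electronic reaction energy as it stands, margin 2.8 kcal/mol. In this one class 124 steps are counted: median correction +2.7 kcal/mol, four fifths of them between +2.1 kcal/mol and +3.2 kcal/mol; this step's own correction lies inside that range. With the class known, add 2.7 kcal/mol to a further step's electronic reaction energy to get the one in free energy, with a margin of 0.6 kcal/mol (how far that range reaches from its median); both margins are on the correction between the two kinds of energy, neither on the level's own error. Worked on this step, the rule by the count of molecules keeps -39.1 kcal/mol; computed: -36.2 kcal/mol; 2.9 kcal/mol apart, outside the count's margin of 2.8 kcal/mol. By the class's rule the estimate is -39.1 kcal/mol plus 2.7 kcal/mol, or -36.4 kcal/mol: a gap of 0.2 kcal/mol to the computed -36.2 kcal/mol, inside that rule's margin of 0.6 kcal/mol; here the class's rule comes nearer.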